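I start from the drawing: `COc1ccccc1[C:2](=[O:7])[CH2:9][SiH:5](C)C>>COc1ccccc1[C:2]([O:7][SiH:5](C)C)=[CH2:9]`.

The forecaster thought of a trade at once: a silicon-carbon bond would go and a much stronger silicon-oxygen bond would come.

I read the structures for myself before I go on. C2 carries the aryl ring, the oxygen O7 and the methylene carbon C9. The aryl ring holds a methoxy group ortho to C2. Si5 stands on C9 and carries two methyl groups and one hydrogen. On the right of the arrow, Si5 stands on O7 and C9 is a methylene end. That gives me four bonds to watch. Si5-O7 forms. Si5-C9 breaks. C2-O7 drops to a single bond. C9-C2 rises to a double bond. The aryl ring, the methoxy group and the two methyl groups stay as drawn.

As drawn, from left to right, this step is a 1,3-shift of a silyl group from carbon to oxygen.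

What would such a move take? The forecaster reasoned that the trade would bring the product below the reactant. It thought that a large silicon atom would expand its coordination readily. It reasoned that this would keep the barrier from climbing. The forecaster assumed that the hydrogen on silicon would leave the centre open to the oxygen. The forecaster argued that the ortho-methoxyphenyl group would stabilize the growing double bond by conjugation. The forecaster concluded that these effects together would give a barrier it could name in advance. It expected Si5-C9 to be stretched at the saddle point. It expected Si5-O7 to be still somewhat longer than the final bond. The forecaster reasoned that both changes would be about equally complete, and it judged that the transition state would be central.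

Now I leave the forecast and go to the calculation. I take one question at a time, and I touch no energy yet. Does the path stop anywhere on its way?

The path runs in one stage.

Next I take the bond that has to go. The calculation opens with an Si5-C9 distance of 1.90 Å at the reactant end of the path. The optimised saddle point has an Si5-C9 distance of 2.24 Å at the transition state. The forecast of 2.20 Å for Si5-C9 came out 0.04 Å too short, which counts as a hit.

Now I take the bond that has to come. The optimised structure at the far end has an Si5-O7 distance of 1.69 Å at the product end of the path. The saddle point has an Si5-O7 distance of 1.95 Å at the transition state. The forecast of 1.92 Å for Si5-O7 came out 0.03 Å too short, which counts as a hit.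

Distances are settled, and I move on. I want bond orders and charges now, and I need to fix what those words mean. The charges are IAO charges and the bond orders are of Wiberg's kind, in the IAO basis, at B3LYP-D3(BJ)/def2-SVP.

I begin with the pair that carries the silicon. The saddle point has Si5-O7 with a bond order of 0.44 at the transition state and Si5-C9 with a bond order of 0.41. Around C2 I find C9-C2 with a bond order of 1.33 and C2-O7 with a bond order of 1.33.

Charges come next, one atom at a time, each read at two points. For the silicon I note 0.96 e on Si5 at the reactant end of the path, then 1.05 e on Si5 at the transition state. For the oxygen I note -0.43 e on O7 at the reactant end of the path, then -0.51 e on O7 at the transition state. For the methylene carbon I note -0.57 e on C9 at the reactant end of the path, then -0.53 e on C9 at the transition state.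

How far have the two bonds come? I go through them one by one. Si5-O7 has made 57% of its change in bond order. Si5-C9 has made 54% of its change in bond order. The two forming and breaking bonds have made 55% of their change in bond order on average. The pair comes with a synchronicity of 0.97 at the transition state. On the shape of the saddle point, the blind forecast that the transition state would be central holds: the saddle point is central.

Energies remain, and I need their convention in place. What follows is free energy (low modes after Grimme, 1 M) at ωB97M-V/def2-TZVP on geometries from B3LYP-D3(BJ)/def2-SVP in the gas phase wherever nothing else is named, with each barrier counted from the reactant at its lowest located minimum.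

I start with the two ends of the step. The calculation assigns the step a reaction energy of -7.9 kcal/mol in free energy (low modes after Grimme, 1 M) between the separate, relaxed molecules of the two sides at ωB97M-V/def2-TZVP//B3LYP-D3(BJ)/def2-SVP in the gas phase.

Does a continuum medium shift the climb? I try two cases. Going from the gas phase to the SMD (solvation model based on density) continuum model of acetonitrile at B3LYP-D3(BJ)/def2-SVP, in electronic energy, moves the barrier, counted from the reactant at its lowest located minimum, by 0.0 kcal/mol, which counts as about the same. Going from the gas phase to the SMD (solvation model based on density) continuum model of toluene at B3LYP-D3(BJ)/def2-SVP, in electronic energy, moves the barrier, counted from the reactant at its lowest located minimum, by 0.1 kcal/mol, which counts as about the same.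

That leaves the height of the climb itself, and I go through it method by method. On the geometries optimised at B3LYP-D3(BJ)/def2-SVP, the saddle point's and those of the minima on both sides, the barrier in free energy (low modes after Grimme, 1 M) above the reactant at its lowest located minimum in the gas phase comes to 32.3 kcal/mol at B3LYP-D3(BJ)/def2-SVP, 33.1 kcal/mol at M06-2X/6-311+G(d,p), 29.3 kcal/mol at M06-2X/def2-TZVP, 34.5 kcal/mol at ωB97X-D/6-311+G(d,p) and 28.6 kcal/mol at ωB97M-V/def2-TZVP. The blind forecast of 28.0 kcal/mol for the barrier in free energy (low modes after Grimme, 1 M) above the reactant at its lowest located minimum at ωB97M-V/def2-TZVP//B3LYP-D3(BJ)/def2-SVP in the gas phase came out 0.6 kcal/mol too low, which counts as a hit.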